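`CCOC(=O)[C:6](/[CH:1]=[CH:5]\[CH:4]=[CH2:8])=[C:9]=O`

An ethyl ester group and a ketene unit share C6 in the reactant, and a dienyl chain on that same carbon starts at C1: `CCOC(=O)[C:6](/[CH:1]=[CH:5]\[CH:4]=[CH2:8])=[C:9]=O>>CCOC(=O)[C:6]1=[CH:1][CH:5]=[CH:4][CH2:8][C:9]1=O`. As drawn, from left to right, this step is a six-electron ring closure of a dienylketene to a cyclohexa-2,4-dienone. In the open-chain reactant, C6 carries three groups: the ester group, the chain through C1, and a double bond to C9, which is also doubly bonded to its oxygen. The chain runs through C1, C5, C4 and C8, with double bonds at C1-C5 and C4-C8, and terminates in a methylene end at C8. Across C1-C5 the drawing places C6 and C4 cis. The atoms that must meet are C9, the central carbon of the ketene, and C8. C9-C8 forms as the one new sigma bond of the step. Along the chain, C9-C6 drops to a single bond, C6-C1 rises to a double bond, C1-C5 drops to a single bond, C5-C4 rises to a double bond, and C4-C8 drops to a single bond. The product has a six-membered carbocycle: C9 is a ring ketone carbon, C8 a ring methylene bonded to C9 and C4, and C6 a ring alkene carbon bearing the ester group. Geometries from B3LYP-D3(BJ)/def2-SVP; on them electronic energies in the gas phase, barriers from the reactant at its lowest located minimum. From B3LYP-D3(BJ)/def2-SVP to B3LYP-D3(BJ)/def2-TZVP this step's barrier goes from 11.1 kcal/mol to 12.3 kcal/mol: by +1.2 kcal/mol. Over 115 steps of the class, computed alike, that change has a median of +1.3 kcal/mol; its middle eight tenths run from +0.9 kcal/mol to +1.8 kcal/mol: this step lies inside that span. For a next step of this class computed alike, add the class's median to its barrier at B3LYP-D3(BJ)/def2-SVP and allow 0.5 kcal/mol either way for the barrier at B3LYP-D3(BJ)/def2-TZVP: eight of ten or more of the counted steps lay inside. With nothing added this step's barriers at B3LYP-D3(BJ)/def2-SVP and at B3LYP-D3(BJ)/def2-TZVP lie 1.2 kcal/mol apart; with the median added the sum reads 12.4 kcal/mol and misses by 0.1 kcal/mol: within the allowance. The 115 steps counted include this step.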